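We begin at the left of the board with `O=[CH:11][O:3][C:6](O)(O)[CH3:9]`, the starting structure of the first reaction. Let us read it slowly, atom by atom. C11 is a formyl carbon: it carries a doubly bonded oxygen and a hydrogen, and its third bond goes to O3. O3 links that formyl group to C6. C6 holds four single bonds, one to O3, two to hydroxyl groups and one to the methyl carbon C9. The drawing has no ring anywhere. The hydrogens of this drawing sit on the methyl carbon, on the hydroxyl oxygens and on C11.

Beside it we write `NOC(=O)[CH2:2][O:8][CH:12]=O`, the starting structure of the second reaction. Here too a formyl carbon, C12, carries a doubly bonded oxygen and a hydrogen, and it is joined to an oxygen, O8. O8 leads on to C2, and C2 bears H2 and is joined to a carbonyl carbon. That carbonyl carbon belongs to an ester group, and the single-bonded oxygen of the ester bears an amino group. This drawing has no ring either. Its hydrogens sit on the nitrogen, on C2 and on C12.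

Now we go to the right of each arrow. The first reaction ends at `O[C:6](O)=[O:3]` and `O=[CH:11][CH3:9]`. The left structure is carbonic acid: C6 keeps its two hydroxyl groups, and O3 is now doubly bonded to it. The right structure is acetaldehyde: C11 keeps its doubly bonded oxygen and its hydrogen, and the methyl carbon C9 is now bonded to it. Reading the changes off the two sides, C9-C11 forms, C6-C9 breaks, C11-O3 breaks, and C6-O3 rises to a double bond. The methyl group has changed partners, from C6 to C11, and the formyl carbon has let go of O3. At the saddle point the reacting atoms C6, O3, C11 and C9 form a ring of four atoms.

The second reaction ends at `NOC(=O)[CH:2]=[O:8]` and `O=[CH2:12]`. The left structure still has the ester group with its amino end, and C2 is now an aldehyde carbon, doubly bonded to O8. The right structure is formaldehyde: C12 keeps its doubly bonded oxygen and its hydrogen, and it has taken H2 in addition. Here C12-H2 forms, C2-H2 breaks, C12-O8 breaks, and C2-O8 rises to a double bond. At the saddle point the reacting atoms C2, H2, C12 and O8 form a ring of four atoms.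

Let us put the two accounts next to each other, and one scheme appears. In each reaction a formyl group hangs on an oxygen, and that oxygen is bonded to a carbon with something to hand over. The formyl carbon receives what is handed over and lets go of the oxygen. The oxygen ends doubly bonded to the carbon it stayed on. In each reaction one bond forms, two break and one rises to a double bond. Each ends with a new carbonyl group at the giving carbon, and the formyl carbon ends in an aldehyde.

What travels is where the drawings part. In the first reaction a whole methyl group travels, and a carbon-carbon bond is replaced by a new carbon-carbon bond. In the second reaction a single hydrogen travels, and a carbon-hydrogen bond is replaced by a new carbon-hydrogen bond. The groups around the giving carbon differ too: two hydroxyl groups in the first reaction, the ester group with its amino end in the second. Read across the board, in the second reaction a hydrogen is among the atoms whose bonds form or break, in the first reaction none is; both start from one molecule and end as more than one; the two are paired because their electronic barriers lie within 5.0 kcal/mol, their heavy atoms within three, they share no molecule and are not of one class.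

All barriers here stand at ωB97M-V/def2-TZVP on geometries from B3LYP-D3(BJ)/def2-SVP in the gas phase; each barrier is counted from the minimum at the reactant end of the path. Temperature 298.15 K; zero-point and thermal terms from a frequency calculation at B3LYP-D3(BJ)/def2-SVP. The barrier of the first reaction, kind by kind, in kcal/mol: 76.6 (electronic energy), 74.0 (with zero-point energy), 73.9 (enthalpy), 74.1 (free energy, harmonic, 1 atm), 74.1 (free energy, low modes after Grimme, 1 M). For the second reaction, in kcal/mol: 79.6 in electronic energy, 75.1 with zero-point energy, 75.1 as an enthalpy, 75.4 as a free energy (harmonic, 1 atm), 75.1 as a free energy (low modes after Grimme, 1 M). A move of the standard state from 1 atm to 1 M changes neither free-energy barrier: one species goes in and one saddle point comes out in each reaction. What is left of the last step once the standard state is set aside, about 0.0 in the first reaction and about -0.2 kcal/mol in the second, is the low modes' treatment after Grimme.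

The second reaction's barrier is the higher by 3.0 kcal/mol in electronic energy; in free energy (low modes after Grimme, 1 M) no more than 1.0 kcal/mol lies between the two. Zero-point energy gives +1.9, the step to enthalpy -0.1, the step to free energy -0.1 and the last step +0.3 kcal/mol to the first reaction's barrier less the second's: in sum +2.0 kcal/mol, from -3.0 kcal/mol in electronic energy to -1.0 kcal/mol in free energy (low modes after Grimme, 1 M); a plus raises the first reaction's barrier against the second's. No other step moves the gap as far as zero-point energy does; in 81 of every 100 pairs of this kind (a hydrogen at the changing bonds in one reaction alone; both from one molecule to more than one) chosen as this one is, computed alike, in which one step leads at all, the same step leads. With zero-point energy the second reaction's barrier changes by -4.5 and the first reaction's by -2.6 kcal/mol: the lower step is the second reaction's.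

In the second reaction C2-H2 breaks at the carbon that joins O8 to the carbonyl carbon of the ester group. The drawings show six bonds to hydrogen at the start of the first reaction and five at the start of the second. The first reaction has six modes above 2,500 cm-1 in the reactant and six at the saddle point; the second has five and four; in both the first count equals the number of bonds to hydrogen atoms; the second reaction has one such mode fewer at its saddle point and one bond to hydrogen that breaks, C2-H2; the first reaction has none fewer and none that breaks. The first reaction's zero-point step has -0.5 from the modes above 2,500 cm-1 and -2.1 kcal/mol from all other modes together, the second's -4.4 and -0.1 kcal/mol: the part of the modes above 2,500 cm-1 is the lower in the second reaction. In this pair, as in 82 of 100 of its kind, the lower zero-point step is that of the reaction with a hydrogen among the atoms whose bonds form or break; here every pair of the kind is counted, whichever step leads, and only the two zero-point steps are compared. The modes above 2,500 cm-1 are the stretches of the bonds to hydrogen; in the second reaction the hydrogen whose bond breaks has no such stretch at the saddle point, and that stretch's zero-point energy comes off the barrier; of the gap of 3.9 kcal/mol that the modes above 2,500 cm-1 put between the two zero-point steps, all other modes together close 2.0 kcal/mol again.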